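I start with the drawn structures. One partner is `C=C[C:1]#[N+:4][O-:8]`: a vinyl group on C1, then N4, then O8 with the formal negative charge. The other is `[CH2:7]=[C:9](SC)C(=O)OC`: C9 carries an ester group and a methylthio group, and C7 is a bare methylene end. The product is `C=C[C:1]1=[N:4][O:8][CH2:7][C@@:9]1(SC)C(=O)OC`. I read off what must happen. C1-C9 forms. O8-C7 forms. A five-membered ring closes, and C9 ends with four non-hydrogen neighbours.

How high is the climb? The forecaster reasoned that the two groups on C9 polarise the alkene and should pull the barrier down. It reasoned that building a quaternary centre at C9 should push it up again. The extended vinyl group was expected to keep its conjugation and cost nothing extra. For the reaction energy, the forecaster expected a strong release from trading pi bonds for two sigma bonds. It thought that losing the alkene's special stabilisation would take something off that release.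

Now I need a convention: energies are given in electronic energy at ωB97M-V/def2-TZVP//B3LYP-D3(BJ)/def2-SVP in the gas phase, unless something else is named, and a barrier is counted from the separated molecules. The saddle point comes out with a 10.4 kcal/mol barrier in electronic energy above the separated molecules at ωB97M-V/def2-TZVP//B3LYP-D3(BJ)/def2-SVP in the gas phase. On the height of that climb, the blind forecast of 14.0 kcal/mol for the barrier in electronic energy above the separated molecules at ωB97M-V/def2-TZVP//B3LYP-D3(BJ)/def2-SVP in the gas phase lies 3.6 kcal/mol over the calculated value. The whole step has a reaction energy of -46.3 kcal/mol in electronic energy between the separate, relaxed molecules of the two sides at ωB97M-V/def2-TZVP//B3LYP-D3(BJ)/def2-SVP in the gas phase. The blind forecast of -42.0 kcal/mol for the reaction energy in electronic energy between the separate, relaxed molecules of the two sides at ωB97M-V/def2-TZVP//B3LYP-D3(BJ)/def2-SVP in the gas phase lies 4.3 kcal/mol over the calculated value.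

That was one number for the barrier. I walk through the kinds of energy. With vibrations at their lowest level, going from electronic energy to electronic energy with zero-point energy at B3LYP-D3(BJ)/def2-SVP in the gas phase moves the barrier, counted from the separated molecules, by 0.9 kcal/mol, which counts as about the same. Next, going from electronic energy to enthalpy at B3LYP-D3(BJ)/def2-SVP in the gas phase moves the barrier, counted from the separated molecules, by 0.3 kcal/mol, which counts as about the same. The free energy of activation is the free-energy gap between the transition state and the chosen starting point, with the thermal and entropy terms included. Here I get a 24.2 kcal/mol barrier in free energy (harmonic, 1 atm) above the separated molecules at ωB97M-V/def2-TZVP//B3LYP-D3(BJ)/def2-SVP in the gas phase. Treating the soft vibrations differently gives a 24.8 kcal/mol barrier in free energy (low modes after Grimme, 1 atm) above the separated molecules at ωB97M-V/def2-TZVP//B3LYP-D3(BJ)/def2-SVP in the gas phase. Changing the standard state of the harmonic value gives a 22.3 kcal/mol barrier in free energy (harmonic, 1 M) above the separated molecules at ωB97M-V/def2-TZVP//B3LYP-D3(BJ)/def2-SVP in the gas phase.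

Last question: from where do I count? The two partners can form a complex. From that zero the calculation has a 17.4 kcal/mol barrier in electronic energy above the complex of the two partners at ωB97M-V/def2-TZVP//B3LYP-D3(BJ)/def2-SVP in the gas phase. In free energy the same zero gives a 20.3 kcal/mol barrier in free energy (harmonic, 1 atm) above the complex of the two partners at ωB97M-V/def2-TZVP//B3LYP-D3(BJ)/def2-SVP in the gas phase.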